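The bonds to make and break can be read straight off the drawing: `c1ccc(-c2cn[c:3]([N:7]=[N+:6]=[N-:4])[n:2]c2)cc1>>c1ccc(-c2cn[c:3]3[n:7][n:6][n:4][n:2]3c2)cc1`. One bond has to be made, N2-N4, between the ring nitrogen N2 next to C3 and the end nitrogen N4 of the azide group. No bond has to be broken outright. C3-N7, the link from the ring carbon to the azide group, gains double-bond character, while N6-N7 loses double-bond character. N6-N4 stays in place as a link of the new ring. The phenyl group is untouched in the drawing. The product carries a new five-membered ring fused to the original six-membered one.

As drawn, from left to right, this step is an azide-tetrazole ring closure.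

A barrier from a calculation belongs to some level, so the first thing to pin down is which one. The saddle point and the minima on both sides were optimised at B3LYP-D3(BJ)/def2-SVP. The two other levels here, PBE0-D3(BJ)/def2-SVP and ωB97X-D/6-311+G(d,p), are single points on those same geometries. How high is the barrier for this ring closure? And how far does the number shift when the level changes?

Energies are given in electronic energy at B3LYP-D3(BJ)/def2-SVP in the gas phase, unless something else is named, and a barrier is counted from the reactant at its lowest located minimum. Changing the functional while keeping the basis set comes first: going from B3LYP-D3(BJ)/def2-SVP to PBE0-D3(BJ)/def2-SVP//B3LYP-D3(BJ)/def2-SVP, in electronic energy in the gas phase, moves the barrier, counted from the reactant at its lowest located minimum, by 0.2 kcal/mol, which counts as about the same. Changing both the functional and the basis set comes next: going from B3LYP-D3(BJ)/def2-SVP to ωB97X-D/6-311+G(d,p)//B3LYP-D3(BJ)/def2-SVP, in electronic energy in the gas phase, moves the barrier, counted from the reactant at its lowest located minimum, by 0.2 kcal/mol, which counts as about the same.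

Now the heights themselves. On the geometries optimised at B3LYP-D3(BJ)/def2-SVP, the saddle point's and those of the minima on both sides, the barrier in electronic energy above the reactant at its lowest located minimum in the gas phase comes to 24.8 kcal/mol at B3LYP-D3(BJ)/def2-SVP, 25.0 kcal/mol at PBE0-D3(BJ)/def2-SVP and 25.1 kcal/mol at ωB97X-D/6-311+G(d,p).

What about the two ends of the step, the open azide and the closed ring? Between `[N-]=[N+]=Nc1ncc(-c2ccccc2)cn1` and `c1ccc(-c2cnc3nnnn3c2)cc1`, the calculation has a reaction energy in electronic energy between the separate, relaxed molecules of the two sides at B3LYP-D3(BJ)/def2-SVP in the gas phase that comes to 6.1 kcal/mol. Beside it stands a reaction energy in electronic energy between the separate, relaxed molecules of the two sides at PBE0-D3(BJ)/def2-SVP//B3LYP-D3(BJ)/def2-SVP in the gas phase that comes to 2.0 kcal/mol. The third entry is a reaction energy in electronic energy between the separate, relaxed molecules of the two sides at ωB97X-D/6-311+G(d,p)//B3LYP-D3(BJ)/def2-SVP in the gas phase that comes to 1.9 kcal/mol.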